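`N#C[C@H:3]1[C:7](=O)[CH:5]=[C:9]1c1ccoc1`

Two groups sit on the reacting atoms of this case, a cyano group on C3 and a furan ring, attached through one of its beta carbons, on C9, in the labelled reaction `N#C[C@H:3]1[C:7](=O)[CH:5]=[C:9]1c1ccoc1>>N#C/[CH:3]=[C:9](/c1ccoc1)[CH:5]=[C:7]=O`. The step drawn here, read from left to right, is an electrocyclic ring opening of a cyclobutenone to a vinylketene.

The reactant is a four-membered carbocycle of C3, C7, C5 and C9, in that order around the ring, closed by the bond from C9 back to C3. C7 is the carbonyl carbon, and it stands between C3 and C5. C5 carries one hydrogen and is joined to C9 by the ring double bond. C3 is the one saturated ring carbon: it bears a hydrogen and the cyano group, and it is drawn with a defined configuration. C9 bears the furan ring and carries no hydrogen. The cyano group thus sits directly beside the carbonyl carbon, and the furan ring sits on the alkene carbon adjacent to C3. Neither group has a bond on the list of those that change.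

Four bonds change, all of them among the ring atoms. C7-C3 breaks, and no new bond between separate atoms forms. C7-C5 rises to a double bond. C9-C3 rises to a double bond. C5-C9 drops to a single bond. The carbon-oxygen double bond at C7 is drawn the same on both sides.

What is new in `N#C/[CH:3]=[C:9](\[CH:5]=[C:7]=O)c1ccoc1` is an open chain with a ketene end, C7 now doubly bound to both oxygen and C5, and an alkene from C3 to C9 that carries the cyano group and the furan ring trans to each other.

Counted from the minimum at the reactant end of the path; in this class one molecule passes through the saddle point; all at B3LYP-D3(BJ)/def2-SVP in the gas phase, the geometries and harmonic frequencies too. The energy that vibrations keep at absolute zero, the zero-point energy, differs between starting point and saddle point: that difference is added. The barrier goes from 21.3 kcal/mol in electronic energy to 19.8 kcal/mol with zero-point energy: by -1.5 kcal/mol. Four in five of 96 counted reactions of the class show a correction from -1.8 kcal/mol to -1.4 kcal/mol, median -1.6 kcal/mol. Taking 1.6 kcal/mol off the electronic barrier of each of these reactions gave the one with zero-point energy to within 0.2 kcal/mol in at least four cases in five: the margin to keep. What the median correction gives here, 19.7 kcal/mol, misses the computed 19.8 kcal/mol by 0.1 kcal/mol: inside the margin.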